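The structures as drawn: `c1c(/C=C/C(c2n3c(c([C@@:5]([O-:1])([NH2+:2]CCC)OC)c2)c(cc(C)c3)C)=O)cc(c(c1OC)OC)OC.[nH:9]1cccc[c:8]1=[O:7]>>COc1cc(cc(OC)c1OC)/C=C/C(c1n2cc(C)cc(c2c([C@:5]([NH:2]CCC)([OH:1])OC)c1)C)=O.c1ccc[n:9][c:8]1[OH:7]`.

What sits on the reacting atoms? On the left, C5 carries four groups: O1 with a formal negative charge, a methoxy group, a carbon of a fused five- and six-membered ring system, and N2. N2 has a formal positive charge and bears a propyl group and two hydrogens, one of them H2. The second molecule is a six-membered ring in which N9 bears H9 and the neighbouring C8 bears O7 as a carbonyl oxygen.

Which bonds change? Two bonds form, O1-H9 and H2-O7, and two break, N2-H2 and N9-H9. So O1 takes H9 from N9, and O7 takes H2 from N2. In kind, the step is a proton relay through 2-pyridone which converts a zwitterionic tetrahedral adduct into the neutral form.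

How long are the two breaking bonds on the left of the arrow? The optimised structure has an N2-H2 distance of 1.04 Å in the path's first minimum and an N9-H9 distance of 1.06 Å at the start of the path.

Which hydrogen lies nearer the nitrogen it is leaving at the transition state, and which new bond is the shorter there? N9-H9 at the transition state, 1.31 Å, is longer than N2-H2, 1.09 Å. Of the two new bonds, O1-H9 at the saddle, 1.18 Å, is shorter than H2-O7, 1.54 Å.

Here the Wiberg bond orders were taken from GFN2-xTB. What are the orders of the bonds to the two hydrogens at the transition state? The two bonds to H9 show O1-H9 with a bond order of 0.46 at the transition state and N9-H9 with a bond order of 0.40. The two bonds to H2 show H2-O7 with a bond order of 0.16 and N2-H2 with a bond order of 0.73.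

What of the carbon-oxygen bonds at the two oxygens? The calculation returns C5-O1 with a bond order of 1.14 and O7-C8 with a bond order of 1.40.

What is the barrier, and where does the step end? A neural network potential named OrbMol v2 produced the energies and geometries. Barriers start from the minimum at the start of the path, in gas-phase free energy (low modes treated after Grimme, at 298 K and 1 atm), unless said otherwise; at the reactant end the molecules lie together as one complex. For the climb, the calculation shows a 1.5 kcal/mol barrier. The same computation yields a reaction energy that comes to -5.5 kcal/mol from start to end of the path, where the products remain together as one complex. The path was traced from one initial conformer. The potential was fitted to ωB97M-V/def2-TZVPD. One shift fitted to DFT on steps of this kind lowered the energy of the saddle point by three tenths of a kcal/mol.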